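The forecaster thought at once of a shift in which six atoms trade their bonds in one ring. The structures allow that much to be read directly. In `CO[C:2](=[CH2:1])[O:8][CH2:7]/[CH:3]=[CH:5]/C(C)(C)C` the oxygen O8 joins C2 to the methylene C7. C2 also carries a methoxy group and a double bond to C1. On the other side C7 is joined to C3, and C3 is doubly bonded to C5, which bears the tert-butyl group. In `CO[C:2]([CH2:1][C@H:5](C(C)(C)C)[CH:3]=[CH2:7])=[O:8]` C1-C5 is a new bond and O8-C7 is lost. C2-O8 rises to a double bond, and C7-C3 rises to a double bond. C1-C2 drops to a single bond, and so does C3-C5.

What would one say about the saddle point from this alone? The forecaster reasoned that a lone pair of the methoxy oxygen would steady positive charge growing on C2. It therefore expected an easier climb than in the plain parent shift. The forecaster reasoned further that the same effect would stretch the ring, so that both the breaking and the forming contact should be long. The tert-butyl group on C5 was expected to push the forming contact outward and to add to the barrier. The forecaster argued that the gain of a carbonyl group should release much energy, so that the saddle point should lie no later than the midpoint. With both contacts long, the forecaster concluded that the saddle point would be central.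

What has to be known to test this? To begin with, the shape and the two distances. The optimised saddle point is a chair in which the reacting atoms make a ring of six. How wide is the gap that must close? The structure there has a C1-C5 distance of 2.52 Å at the transition state, against a C1-C5 distance of 1.55 Å at the product end of the path. The blind forecast of 2.35 Å for C1-C5 at the transition state came out 0.17 Å too short. How stretched is the bond that must go? The path starts with an O8-C7 distance of 1.45 Å at the reactant end of the path, and the saddle point shows an O8-C7 distance of 1.90 Å at the transition state. On this second distance, the forecast of 2.05 Å for O8-C7 came out 0.15 Å too long, which counts as a hit.

Distances alone do not say how much bonding has changed hands. A measure is needed for that, and here the bond orders are of Wiberg's kind, in the IAO basis and the charges are IAO charges, at B3LYP-D3(BJ)/def2-SVP. By this measure O8-C7 stands at 51% of its change in bond order at the transition state, while C1-C5 stands at 26% of its change in bond order. The sequence is settled in the same terms: along the path O8-C7 changes before C1-C5. Is there a resting point in between? In the calculation the path has a single stage. Where does the saddle point then stand between the two ends? The answer rests on both bonds: on average the two forming and breaking bonds stand at 38% of their change in bond order at the transition state. As to its place on the path, the blind forecast that the transition state would be central does not hold: the saddle point is early.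

Only the height remains, and a height means nothing until its convention is fixed: barriers are counted from the reactant at its lowest located minimum; unless something else is named they are given in free energy (low modes after Grimme, 1 M), in the gas phase, at PBE0-D3(BJ)/def2-TZVP//B3LYP-D3(BJ)/def2-SVP. The reaction as a whole comes with a reaction energy of -32.8 kcal/mol in free energy (low modes after Grimme, 1 M) between the separate, relaxed molecules of the two sides at PBE0-D3(BJ)/def2-TZVP//B3LYP-D3(BJ)/def2-SVP in the gas phase. How high is the climb to the chair? The computed answer is a 21.5 kcal/mol barrier in free energy (low modes after Grimme, 1 M) above the reactant at its lowest located minimum at PBE0-D3(BJ)/def2-TZVP//B3LYP-D3(BJ)/def2-SVP in the gas phase. The blind forecast of 27.0 kcal/mol for the barrier in free energy (low modes after Grimme, 1 M) above the reactant at its lowest located minimum at PBE0-D3(BJ)/def2-TZVP//B3LYP-D3(BJ)/def2-SVP in the gas phase came out 5.5 kcal/mol too high.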